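Both paths start from the same two molecules: `CC(=O)[N-:4][N+:6](C)=[CH2:9]` and `COC[C:1]#[CH:5]`. Both end in a five-membered ring. In the first molecule, the methylene end C9 is double-bonded to N6, which carries a methyl group, and N6 is joined to N4, which carries the acetyl group. The second molecule is a terminal alkyne: C5 bears the hydrogen and C1 bears the methoxymethyl group. On both paths the nitrogen-nitrogen bond stays in place, the methyl and acetyl groups stay where they are, C9-N6 drops to a single bond and C1-C5 drops to a double bond. Two new bonds form on each path, and each bond joins an end of the three-atom unit to a carbon of the alkyne.

The fork is a matter of orientation, and anyone planning this coupling needs to know which isomer to look for. On the substituted carbon at carbon path, C9-C1 forms and N4-C5 forms, giving `COC[C:1]1=[CH:5][N:4](C(C)=O)[N:6](C)[CH2:9]1`. The carbon with the methoxymethyl group is then bonded to the ring methylene, and the ring hydrogen is on the carbon attached to the acetylated nitrogen. On the substituted carbon at nitrogen path, C9-C5 forms and N4-C1 forms, giving `COCC1=CCN(C)N1C(C)=O`. Here the carbon with the methoxymethyl group is bonded directly to the acetylated nitrogen. The two products have the same formula and differ only in that placement.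

Three questions are open. What do the two transition states look like? How high is each barrier from the shared starting point? And do the two products differ in energy?

Start with the structures at the saddle points. Bond orders are Wiberg bond orders in the IAO basis, at B3LYP-D3(BJ)/def2-SVP. On the carbon-to-carbon orientation, the optimised structure has C9-C1 at 2.20 Å and N4-C5 at 2.35 Å at the transition state of the substituted carbon at carbon path. C9-C1 stands at 32% of its change in bond order, and N4-C5 stands at 21% of its change in bond order.

Swap the alkyne end for end and the same two questions of length and progress apply to a different pair of bonds. The optimised structure now has C9-C5 at 2.16 Å and N4-C1 at 2.42 Å at the transition state of the substituted carbon at nitrogen path. C9-C5 stands at 33% of its change in bond order, and N4-C1 stands at 20% of its change in bond order. Placing both saddle points on the way from reactants to product, the transition state is early in both paths.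

Now the heights, which both paths measure from the same two molecules. Barriers are counted from the separated molecules; unless something else is named they are given in electronic energy, in the gas phase, at ωB97M-V/def2-TZVP//B3LYP-D3(BJ)/def2-SVP. In the calculation, from the substituted carbon at nitrogen path to the substituted carbon at carbon path the barrier in electronic energy above the separated molecules at ωB97M-V/def2-TZVP//B3LYP-D3(BJ)/def2-SVP in the gas phase goes down by 2.3 kcal/mol, from 11.8 kcal/mol to 9.5 kcal/mol. Of the two orientations, then, the substituted carbon at carbon path is favoured over the substituted carbon at nitrogen path, of the paths computed.

What about the products themselves? On the energy of the two isomers, the reaction energy in electronic energy between the separate, relaxed molecules of the two sides at ωB97M-V/def2-TZVP//B3LYP-D3(BJ)/def2-SVP in the gas phase on the substituted carbon at nitrogen path, -65.1 kcal/mol, and that on the substituted carbon at carbon path, -65.4 kcal/mol, are about the same.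

One further reading comes from the method that produced the structures: the barrier in electronic energy above the separated molecules at B3LYP-D3(BJ)/def2-SVP in the gas phase on the substituted carbon at carbon path, 5.5 kcal/mol, is lower than that on the substituted carbon at nitrogen path, 6.6 kcal/mol.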